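`O=[N+]([O-])c1ccc[c:4]([C:7](=O)[N:6]=[N+:5]=[N-:8])c1`

How high is the barrier of this step, and how far does the number differ from level to level on the same optimised structures? On ring carbon C4 sits the carbonyl carbon C7, whose other neighbour, N6, heads a chain of three nitrogens, N6, N5 and N8, and a nitro group stands meta to C4 on the same ring. The step is drawn as `O=[N+]([O-])c1ccc[c:4]([C:7](=O)[N:6]=[N+:5]=[N-:8])c1>>[N:8]#[N:5].O=[N+]([O-])c1ccc[c:4]([N:6]=[C:7]=O)c1`. Read from the two sides, C4-N6 forms, C4-C7 breaks and N6-N5 breaks, while N5 and N8 leave as a molecule of nitrogen, N5-N8 rises to a triple bond and C7-N6 rises to a double bond. As drawn, from left to right, this step is a Curtius rearrangement. The saddle point and the minima on both sides were optimised at B3LYP-D3(BJ)/def2-SVP, and every other level here is a single point on those structures. How high does the saddle point lie at the level of its own geometry, and what do the other levels give for the same structures? Read every energy as electronic energy at B3LYP-D3(BJ)/def2-SVP in the gas phase unless the sentence names something else, and every barrier as measured from the reactant at its lowest located minimum. The calculation gives a barrier in electronic energy above the reactant at its lowest located minimum at B3LYP-D3(BJ)/def2-SVP in the gas phase that comes to 41.3 kcal/mol. For the whole step it has a -44.1 kcal/mol reaction energy in electronic energy between the separate, relaxed molecules of the two sides at B3LYP-D3(BJ)/def2-SVP in the gas phase.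

Which numbers come with a change of basis set alone? The step now has a barrier in electronic energy above the reactant at its lowest located minimum at B3LYP-D3(BJ)/6-31G(d)//B3LYP-D3(BJ)/def2-SVP in the gas phase that comes to 36.1 kcal/mol. Its two sides are set apart by a -44.3 kcal/mol reaction energy in electronic energy between the separate, relaxed molecules of the two sides at B3LYP-D3(BJ)/6-31G(d)//B3LYP-D3(BJ)/def2-SVP in the gas phase. With B3LYP-D3(BJ)/def2-SVP as the reference, B3LYP-D3(BJ)/6-31G(d)//B3LYP-D3(BJ)/def2-SVP gives a barrier, counted from the reactant at its lowest located minimum, that is 5.2 kcal/mol lower, in electronic energy in the gas phase.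

Which numbers come with a change of functional on that basis set? Here the step has a barrier in electronic energy above the reactant at its lowest located minimum at M06-2X/6-31G(d)//B3LYP-D3(BJ)/def2-SVP in the gas phase that comes to 38.0 kcal/mol. Its two sides are set apart by a -49.3 kcal/mol reaction energy in electronic energy between the separate, relaxed molecules of the two sides at M06-2X/6-31G(d)//B3LYP-D3(BJ)/def2-SVP in the gas phase. With B3LYP-D3(BJ)/def2-SVP as the reference, M06-2X/6-31G(d)//B3LYP-D3(BJ)/def2-SVP gives a barrier, counted from the reactant at its lowest located minimum, that is 3.3 kcal/mol lower, in electronic energy in the gas phase.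

What do the two remaining levels give, which share a third basis set? The first of them yields a barrier in electronic energy above the reactant at its lowest located minimum at ωB97X-D/def2-TZVP//B3LYP-D3(BJ)/def2-SVP in the gas phase that comes to 36.9 kcal/mol. For the whole step it yields a -50.9 kcal/mol reaction energy in electronic energy between the separate, relaxed molecules of the two sides at ωB97X-D/def2-TZVP//B3LYP-D3(BJ)/def2-SVP in the gas phase. With B3LYP-D3(BJ)/def2-SVP as the reference, ωB97X-D/def2-TZVP//B3LYP-D3(BJ)/def2-SVP gives a barrier, counted from the reactant at its lowest located minimum, that is 4.4 kcal/mol lower, in electronic energy in the gas phase. The second yields a barrier in electronic energy above the reactant at its lowest located minimum at ωB97M-V/def2-TZVP//B3LYP-D3(BJ)/def2-SVP in the gas phase that comes to 32.0 kcal/mol. For the whole step it yields a -53.0 kcal/mol reaction energy in electronic energy between the separate, relaxed molecules of the two sides at ωB97M-V/def2-TZVP//B3LYP-D3(BJ)/def2-SVP in the gas phase. With B3LYP-D3(BJ)/def2-SVP as the reference, ωB97M-V/def2-TZVP//B3LYP-D3(BJ)/def2-SVP gives a barrier, counted from the reactant at its lowest located minimum, that is 9.3 kcal/mol lower, in electronic energy in the gas phase.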